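Look at the step as drawn, `C[C:7](C)=[S+:4][O-:6].FC[C:9]#[CH:5]>>C[C:7]1(C)[S:4][O:6][CH:5]=[C:9]1CF`, and begin with what sits on the reacting atoms. What does C7 carry? Two methyl groups, and a double bond to S4, which in turn carries O6. S4 has the formal positive charge and O6 the formal negative one. In the other molecule, C9 bears the fluoromethyl group and C5 bears a single hydrogen, with the triple bond between them. As drawn, from left to right, this step is a 1,3-dipolar cycloaddition of a sulfine (a thiocarbonyl oxide) to an alkyne.

Which bonds must form? Two: C7-C9 and O6-C5. C7-S4 drops to a single bond. C9-C5, a triple bond on the left of the arrow, stands as a double bond on the right. The product as drawn holds a five-membered ring of C7, S4, O6, C5 and C9, and at the saddle point the reacting atoms form a ring of five atoms.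

The saddle point and the minima on both sides were optimised at B3LYP-D3(BJ)/def2-SVP, and every other level you meet here is a single point on those geometries. What is open, then? How high is the barrier at each level, and how far do the numbers differ from one level to the next?

What follows is electronic energy at B3LYP-D3(BJ)/def2-SVP in the gas phase, with each barrier counted from the separated molecules, wherever nothing else is named. The calculation assigns this step a barrier that comes to 13.6 kcal/mol in electronic energy above the separated molecules at B3LYP-D3(BJ)/def2-SVP in the gas phase. The next level brings a barrier that comes to 21.7 kcal/mol in electronic energy above the separated molecules at B3LYP/def2-SVP//B3LYP-D3(BJ)/def2-SVP in the gas phase. And the third? There you find a barrier that comes to 18.3 kcal/mol in electronic energy above the separated molecules at ωB97X-D/def2-SVP//B3LYP-D3(BJ)/def2-SVP in the gas phase.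

Now turn to the two ends of the path. What separates the product from the two starting molecules? The calculation assigns the step a reaction energy that comes to -62.6 kcal/mol in electronic energy between the separate, relaxed molecules of the two sides at B3LYP-D3(BJ)/def2-SVP in the gas phase. The next level brings a reaction energy that comes to -55.2 kcal/mol in electronic energy between the separate, relaxed molecules of the two sides at B3LYP/def2-SVP//B3LYP-D3(BJ)/def2-SVP in the gas phase. The third level gives a reaction energy that comes to -66.8 kcal/mol in electronic energy between the separate, relaxed molecules of the two sides at ωB97X-D/def2-SVP//B3LYP-D3(BJ)/def2-SVP in the gas phase.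

Back to the barrier, then, and to the size of each shift. How far does each single point stand from the level that found the geometry? Take them in the same order as before. With B3LYP-D3(BJ)/def2-SVP as the reference, B3LYP/def2-SVP//B3LYP-D3(BJ)/def2-SVP gives a barrier, counted from the separated molecules, that is 8.1 kcal/mol higher, in electronic energy in the gas phase. For the remaining level, with B3LYP-D3(BJ)/def2-SVP as the reference, ωB97X-D/def2-SVP//B3LYP-D3(BJ)/def2-SVP gives a barrier, counted from the separated molecules, that is 4.7 kcal/mol higher, in electronic energy in the gas phase. Outside that comparison, ωB97M-V/def2-TZVP, which benchmarks usually find more accurate, gives this step a barrier of 23.4 kcal/mol and a reaction energy of -50.3 kcal/mol on the same geometries.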